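`O=C(C(F)(F)F)/[C:1](=[CH:3]\CCC[CH:4]=[CH2:9])[CH:5]=[CH2:2]`

Let us begin with what we can read off the drawing: the trifluoroacetyl group sits on C1, next to both C3 and C5, while C3 carries a chain of three methylene groups that ends at C4. C2 and C9 are both bare methylene ends. Here is the step on our board: `O=C(C(F)(F)F)/[C:1](=[CH:3]\CCC[CH:4]=[CH2:9])[CH:5]=[CH2:2]>>O=C(C(F)(F)F)[C:1]1=[CH:5][CH2:2][CH2:9][C@H:4]2CCC[C@@H:3]21`. The step drawn here, read from left to right, is an intramolecular Diels-Alder reaction. Two bonds form, C3-C4 and C2-C9. C1-C5 rises to a double bond. C3-C1 drops to a single bond, as do C5-C2 and C4-C9. The product, as drawn, has a six-membered ring fused to a five-membered ring. The saddle point we follow is the trans one.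

How high should the climb be? The forecaster reasoned that the trifluoroacetyl group would withdraw electron density from the diene, but that the unactivated terminal alkene would offer no strong donor-acceptor pairing. The forecaster expected the short tether and the trans arrangement to keep the geometry tight. It expected a barrier toward the upper end for cycloadditions of this kind. For the energy of the whole step, the forecaster reasoned that trading two pi bonds for two sigma bonds would be strongly favourable. It expected the new five-membered ring and the trans fusion to take back part of that gain.

Now we fix our terms: unless something else is named, an energy here is an electronic energy at ωB97M-V/def2-TZVP on geometries from B3LYP-D3(BJ)/def2-SVP in the gas phase and a barrier is counted from the reactant at its lowest located minimum. For the bare climb, the calculation finds a barrier that comes to 22.1 kcal/mol in electronic energy above the reactant at its lowest located minimum at ωB97M-V/def2-TZVP//B3LYP-D3(BJ)/def2-SVP in the gas phase. The blind forecast of 30.0 kcal/mol for the barrier in electronic energy above the reactant at its lowest located minimum at ωB97M-V/def2-TZVP//B3LYP-D3(BJ)/def2-SVP in the gas phase came out 7.9 kcal/mol too high.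

We now walk through the kinds of energy at this one saddle point. Adding zero-point energy, we write a barrier that comes to 22.9 kcal/mol in electronic energy with zero-point energy above the reactant at its lowest located minimum at ωB97M-V/def2-TZVP//B3LYP-D3(BJ)/def2-SVP in the gas phase. Enthalpy brings us to a barrier that comes to 21.7 kcal/mol in enthalpy above the reactant at its lowest located minimum at ωB97M-V/def2-TZVP//B3LYP-D3(BJ)/def2-SVP in the gas phase. The free energy of activation is the free-energy difference between the saddle point and the reactant, the quantity that enters the rate of the step. In its harmonic form, we have a barrier that comes to 25.2 kcal/mol in free energy (harmonic, 1 atm) above the reactant at its lowest located minimum at ωB97M-V/def2-TZVP//B3LYP-D3(BJ)/def2-SVP in the gas phase. Changing the standard state, we find a barrier that comes to 25.2 kcal/mol in free energy (harmonic, 1 M) above the reactant at its lowest located minimum at ωB97M-V/def2-TZVP//B3LYP-D3(BJ)/def2-SVP in the gas phase. Going back to the first standard state and giving the low modes their own treatment, we reach a barrier that comes to 24.6 kcal/mol in free energy (low modes after Grimme, 1 atm) above the reactant at its lowest located minimum at ωB97M-V/def2-TZVP//B3LYP-D3(BJ)/def2-SVP in the gas phase. The other standard state then leaves us with a barrier that comes to 24.6 kcal/mol in free energy (low modes after Grimme, 1 M) above the reactant at its lowest located minimum at ωB97M-V/def2-TZVP//B3LYP-D3(BJ)/def2-SVP in the gas phase.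

Next we keep the geometries and change the method. Level after level on the same structures (the saddle point and the minima on both sides, from B3LYP-D3(BJ)/def2-SVP), the barrier in electronic energy above the reactant at its lowest located minimum in the gas phase reads 17.4 kcal/mol at B3LYP-D3(BJ)/def2-SVP, 17.3 kcal/mol at B3LYP-D3(BJ)/6-31G(d), 19.0 kcal/mol at B3LYP-D3(BJ)/def2-TZVP, 15.5 kcal/mol at PBE0-D3(BJ)/def2-TZVP and 22.1 kcal/mol at ωB97M-V/def2-TZVP. Let us take three of these one at a time. With B3LYP-D3(BJ)/def2-SVP as the reference, B3LYP-D3(BJ)/6-31G(d)//B3LYP-D3(BJ)/def2-SVP moves the barrier, counted from the reactant at its lowest located minimum, by no more than 0.1 kcal/mol, in electronic energy in the gas phase: the two values count as about the same. With B3LYP-D3(BJ)/def2-SVP as the reference, B3LYP-D3(BJ)/def2-TZVP//B3LYP-D3(BJ)/def2-SVP gives a barrier, counted from the reactant at its lowest located minimum, that is 1.6 kcal/mol higher, in electronic energy in the gas phase. With B3LYP-D3(BJ)/def2-SVP as the reference, PBE0-D3(BJ)/def2-TZVP//B3LYP-D3(BJ)/def2-SVP gives a barrier, counted from the reactant at its lowest located minimum, that is 1.9 kcal/mol lower, in electronic energy in the gas phase.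

Where does the step lead? The path ends with a -42.3 kcal/mol reaction energy in electronic energy between the minima at the two ends of the path at ωB97M-V/def2-TZVP//B3LYP-D3(BJ)/def2-SVP in the gas phase. We also note a -39.1 kcal/mol reaction energy in electronic energy between the minima at the two ends of the path at B3LYP-D3(BJ)/def2-SVP in the gas phase. The separate minima give a -42.4 kcal/mol reaction energy in electronic energy between the reactant and the product, each at its lowest located minimum at ωB97M-V/def2-TZVP//B3LYP-D3(BJ)/def2-SVP in the gas phase. The blind forecast of -37.0 kcal/mol for the reaction energy in electronic energy between the reactant and the product, each at its lowest located minimum at ωB97M-V/def2-TZVP//B3LYP-D3(BJ)/def2-SVP in the gas phase came out 5.4 kcal/mol too high.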